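`Cc1ccc(OC(=O)[NH:9][C@@H:4]2[CH2:1][C@H:5]([CH3:2])[CH2:3][CH2:6][C@H:7]2[CH:8](C)C)cc1`

The moving part is the cyclohexane ring C4-C1-C5-C3-C6-C7 of `Cc1ccc(OC(=O)[NH:9][C@@H:4]2[CH2:1][C@H:5]([CH3:2])[CH2:3][CH2:6][C@H:7]2[CH:8](C)C)cc1`. Every ring atom takes part in the motion, and the same atoms stay bonded from start to end. The step is a cyclohexane ring leaving its chair. Let me walk round the ring before looking at any energies. C4 carries N9, the nitrogen of a carbamate whose carbonyl carbon leads through an oxygen to a benzene ring with a methyl group at the para position. C1 is a plain methylene between C4 and C5. C5 carries the methyl group C2. C3 and C6 are plain methylenes too, and C7, bonded back to C4, carries the isopropyl group through C8. Geometries and energies come from OrbMol v2, a neural network potential. The drawing fixes the stereocentres at C4, C5 and C7 but leaves the shape of the ring open. Which way do N9, C2 and C8 point at the start? The chair is the one in which N9 on C4 is equatorial, C2 on C5 is equatorial and C8 on C7 is equatorial. Where does the ring go, and how much pucker does it carry along the way? The ring starts as a chair and ends as a twist-boat. At the top the total pucker of the ring comes to 0.59 Å; it is 0.57 Å in the chair and 0.78 Å in the twist-boat. The potential was fitted to reproduce ωB97M-V/def2-TZVPD. That leaves the energy question: what does this fold cost on the way up, and where does it land? Barriers are measured from the starting form and given as gas-phase electronic energy. On its way the ring crosses a saddle point 11.0 kcal/mol above the start. Only one starting conformer was followed. The second minimum sits 5.9 kcal/mol above the first. From there the twist-boat needs 5.1 kcal/mol for the reverse step. This is the first leg of a ring inversion; the way on to the other chair was not computed.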